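`Fc1ccc([C:7]2=[C:2](F)[C:5](=[O:8])[C:9](=[O:4])[O:6]2)cc1>>[O+:4]#[C-:9].Fc1ccc([C:7](=[O:6])[C:2](F)=[C:5]=[O:8])cc1`

`FC(F)(F)O[C:7]1=[C:2](F)[C:5](=[O:8])[C:9](=[O:4])[O:6]1>>[O+:4]#[C-:9].FC(F)(F)O[C:7](=[O:6])[C:2](F)=[C:5]=[O:8]`

One class holds both reactions shown: taken from left to right as drawn, either one is a loss of carbon monoxide from a furan-2,3-dione to an alpha-oxoketene.

The one change between the two structures is the group on C7: the 4-fluorophenyl member has a 4-fluorophenyl ring there, joined through a ring carbon, and the trifluoromethoxy member has a trifluoromethoxy group, joined through its oxygen. Apart from that group, the two reactions are drawn alike. On the left-hand side of each stands a single molecule with a five-membered ring of C7, C2, C5, C9 and O6. C9 and C5 each carry a doubly bonded oxygen, O4 and O8, and C2 and C7 are joined by a double bond. On the right-hand side stand two molecules: carbon monoxide, made up of C9 and O4, and an open chain in which C7 is a carbonyl carbon and C5 is the ketene carbon, with C2 between them. Two bonds are gone, O6-C9 and C9-C5, and the ring is gone with them. O6-C7 rises to a double bond, C5-C2 rises to a double bond, and C9-O4 rises to a triple bond. C2-C7 drops to a single bond. On each side the changed group sits directly on C7, an atom whose bonds to O6 and C2 differ between the two sides. In the ring on the left, C7 and O6 lie between the group and C9, and C7 and C2 lie between the group and C5.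

Structures are not part of the comparison: reactants and products are the gas-phase ones in both media; lower means further towards the negative; at 1.0 kcal/mol or less apart, two reaction energies are too close to call; either member's reaction energy is a difference between the separate, relaxed molecules of the two sides: right-hand side less left-hand side; the four reaction energies are electronic energies, computed at B3LYP-D3(BJ)/def2-SVP.

In the gas phase, 31.2 kcal/mol is computed as the reaction energy of the 4-fluorophenyl member, 13.0 kcal/mol as that of the trifluoromethoxy member: the trifluoromethoxy member is lower in reaction energy by 18.2 kcal/mol.

Taken in a conductor-like polarizable continuum model of acetonitrile, the reaction energy is 33.6 kcal/mol in the 4-fluorophenyl member's case and 14.3 kcal/mol in the trifluoromethoxy member's; the trifluoromethoxy member's reaction energy is the lower of the two, by 19.3 kcal/mol.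

On paper, the trifluoromethoxy member's reaction forwards and the 4-fluorophenyl member's backwards add up to an exchange, whose energy is the trifluoromethoxy member's reaction energy less the 4-fluorophenyl member's.

The step from the gas phase to the conductor-like model of acetonitrile changes the reaction energy of the 4-fluorophenyl member by +2.4 kcal/mol and that of the trifluoromethoxy member by +1.3 kcal/mol; with its sign, the difference is -18.2 kcal/mol before and -19.3 kcal/mol after the change, 1.1 kcal/mol apart.

In this class, where 387 pairs of 281 reactions are counted, by size, reaction energies shift by 1.8 kcal/mol in the median and differences change by 0.4 kcal/mol; eight in ten differences change by no more than 1.0 kcal/mol; for the 227 pairs that can be ranked in the gas phase, the ranking in the conductor-like model of acetonitrile is the same in 215, reversed in 1 and too close to call in 11; the pairs counted for the class include this pair.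

For one more pair from the class, no correction is applied: the difference in the gas phase is taken over in the conductor-like model of acetonitrile, and eight times out of ten that misses by 1.0 kcal/mol or less; of the 227 ranked pairs the ranking survives in 215; one reaction energy alone shifts by 1.8 kcal/mol in the median, at least double the 0.4 kcal/mol of a difference; the accuracy of the continuum model is not what these counts test.

Held against that rule, this pair's difference changes by 1.1 kcal/mol, outside the rule's 1.0 kcal/mol; and the trifluoromethoxy member keeps the lower reaction energy from the gas phase to the conductor-like model of acetonitrile.

How often such an estimate holds was counted on some computed cases of the class; for further cases it may hold less often.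

B3LYP-D3(BJ)/def2-SVP puts the gas-phase reaction energies too high: on the same geometries ωB97M-V/def2-TZVP gives +23.2 kcal/mol for the 4-fluorophenyl member and +6.1 kcal/mol for the trifluoromethoxy member.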